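`O=[c:9]1[o:7][c:8](C(F)F)[n:2][n:1]1C1CC1`

Notes to self: one saddle point, several levels. The five-membered ring carries a cyclopropyl group on N1 and a difluoromethyl group on C8, and C9 bears the exocyclic carbonyl oxygen. C9 sits between N1 and O7, and C8 sits between O7 and N2. The step as drawn: `O=[c:9]1[o:7][c:8](C(F)F)[n:2][n:1]1C1CC1>>O=[C:9]=[O:7].FC(F)[C:8]#[N+:2][N-:1]C1CC1`.

The step drawn here, read from left to right, is a loss of carbon dioxide from a 1,3,4-oxadiazol-2(3H)-one to a nitrile imine.

Two ring bonds break, C8-O7 and N1-C9. C9 leaves with O7 and its carbonyl oxygen, C9-O7 rises to a double bond, and C8-N2 rises to a triple bond. The cyclopropyl group stays on N1 and the difluoromethyl group stays on C8.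

The saddle point and the minima on both sides were optimised at B3LYP-D3(BJ)/def2-SVP in the gas phase, and every other level here is a single point on those structures. How high is the barrier at that level? What does each other level give for this saddle point, and how far does each value lie from the geometry's own?

Energies are given in electronic energy at B3LYP-D3(BJ)/def2-SVP in the gas phase and a barrier is counted from the reactant at its lowest located minimum, unless something else is named. The calculation puts the step at a 58.6 kcal/mol barrier at B3LYP-D3(BJ)/def2-SVP in the gas phase, in electronic energy, above the reactant at its lowest located minimum. A single point on those structures returns a 58.6 kcal/mol barrier at B3LYP/def2-SVP//B3LYP-D3(BJ)/def2-SVP in the gas phase, in electronic energy, above the reactant at its lowest located minimum. Basis sets next: one single point yields a 59.5 kcal/mol barrier at B3LYP-D3(BJ)/6-31G(d)//B3LYP-D3(BJ)/def2-SVP in the gas phase, in electronic energy, above the reactant at its lowest located minimum. The other comes out at a 56.6 kcal/mol barrier at B3LYP-D3(BJ)/def2-TZVP//B3LYP-D3(BJ)/def2-SVP in the gas phase, in electronic energy, above the reactant at its lowest located minimum. Two levels remain. One of them arrives at a 69.2 kcal/mol barrier at M06-2X/6-31G(d)//B3LYP-D3(BJ)/def2-SVP in the gas phase, in electronic energy, above the reactant at its lowest located minimum. The last one brings a 65.4 kcal/mol barrier at ωB97X-D/def2-TZVP//B3LYP-D3(BJ)/def2-SVP in the gas phase, in electronic energy, above the reactant at its lowest located minimum.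

Now the reaction energies, in the same order of levels. The step comes with a reaction energy of 43.6 kcal/mol at B3LYP-D3(BJ)/def2-SVP in the gas phase, in electronic energy, between the separate, relaxed molecules of the two sides. Then there is a reaction energy of 40.0 kcal/mol at B3LYP/def2-SVP//B3LYP-D3(BJ)/def2-SVP in the gas phase, in electronic energy, between the separate, relaxed molecules of the two sides. For the basis sets, the computed values are a reaction energy of 44.1 kcal/mol at B3LYP-D3(BJ)/6-31G(d)//B3LYP-D3(BJ)/def2-SVP in the gas phase, in electronic energy, between the separate, relaxed molecules of the two sides. Beside it stands a reaction energy of 37.0 kcal/mol at B3LYP-D3(BJ)/def2-TZVP//B3LYP-D3(BJ)/def2-SVP in the gas phase, in electronic energy, between the separate, relaxed molecules of the two sides. The remaining two levels give a reaction energy of 52.5 kcal/mol at M06-2X/6-31G(d)//B3LYP-D3(BJ)/def2-SVP in the gas phase, in electronic energy, between the separate, relaxed molecules of the two sides. The last entry is a reaction energy of 44.4 kcal/mol at ωB97X-D/def2-TZVP//B3LYP-D3(BJ)/def2-SVP in the gas phase, in electronic energy, between the separate, relaxed molecules of the two sides.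

Back to the barrier, each level against the geometry's own, in the same order. With the basis set unchanged, going from B3LYP-D3(BJ)/def2-SVP to B3LYP/def2-SVP//B3LYP-D3(BJ)/def2-SVP, in electronic energy in the gas phase, moves the barrier, counted from the reactant at its lowest located minimum, by 0.0 kcal/mol: the two values count as about the same. For the next basis set, going from B3LYP-D3(BJ)/def2-SVP to B3LYP-D3(BJ)/6-31G(d)//B3LYP-D3(BJ)/def2-SVP, in electronic energy in the gas phase, moves the barrier, counted from the reactant at its lowest located minimum, by 0.9 kcal/mol: the two values count as about the same. For the one after it, going from B3LYP-D3(BJ)/def2-SVP to B3LYP-D3(BJ)/def2-TZVP//B3LYP-D3(BJ)/def2-SVP, in electronic energy in the gas phase, lowers the barrier, counted from the reactant at its lowest located minimum, by 2.0 kcal/mol. Of the remaining two levels, going from B3LYP-D3(BJ)/def2-SVP to M06-2X/6-31G(d)//B3LYP-D3(BJ)/def2-SVP, in electronic energy in the gas phase, raises the barrier, counted from the reactant at its lowest located minimum, by 10.6 kcal/mol. And for the last one, going from B3LYP-D3(BJ)/def2-SVP to ωB97X-D/def2-TZVP//B3LYP-D3(BJ)/def2-SVP, in electronic energy in the gas phase, raises the barrier, counted from the reactant at its lowest located minimum, by 6.8 kcal/mol.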